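`c1ccc(/[CH:6]=[CH:4]\[CH2:9][SiH3:7])cc1>>c1ccc([C@H:6]([SiH3:7])[CH:4]=[CH2:9])cc1`

`C/[CH:6]=[CH:4]\[CH2:9][SiH3:7]>>C[C@@H:6]([CH:4]=[CH2:9])[SiH3:7]`

The two reactions shown share their class: either one, taken from left to right as drawn, is a 1,3-silyl shift of an allylsilane.

One thing differs between the two: the group on C6 is a phenyl ring in the phenyl member and a methyl group in the methyl member. The rest of this note covers both. Left-hand side, each time: an allylsilane with silicon Si7 on the methylene carbon C9, C9 singly bonded to C4, and C4 double-bonded to C6, the carbon that bears the changed group and one hydrogen. Right-hand side, each time: Si7 sits on C6, and C9 is a terminal methylene end double-bonded to C4, with C4 singly bonded to C6. Bond bookkeeping, once: the new bond is Si7-C6, and Si7-C9 is lost. C9-C4 rises to a double bond, and C4-C6 drops to a single bond. Where the group sits: directly on C6, an atom whose bonds change, on both sides. On the left, C6 is an alkene carbon at the opposite end of the three-carbon chain from Si7. On the right, C6 holds Si7 and the group on the same carbon, a stereocentre as drawn, with four different substituents.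

One definition serves both members: right-hand side less left-hand side, taken between the reactant and the product, each at its lowest located minimum; neither the kind of energy nor the medium changes: each number is an electronic reaction energy in the gas phase; reaction energies are ranked with their signs, the more negative being the lower, and not ranked at 1.0 kcal/mol or less apart; at neither level is a structure relaxed again: reactants and products stand as optimised at B3LYP-D3(BJ)/def2-SVP.

The reaction energies at B3LYP-D3(BJ)/def2-SVP are 4.8 kcal/mol (the phenyl member) and 3.1 kcal/mol (the methyl member), so that the methyl member lies 1.7 kcal/mol lower.

The phenyl member's reaction energy at B3LYP-D3(BJ)/def2-TZVP amounts to 4.5 kcal/mol, the methyl member's to 3.0 kcal/mol, so that the methyl member lies 1.5 kcal/mol lower.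

The methyl member's reaction energy less the phenyl member's equals the energy of an exchange on paper, in which the methyl member's reaction runs forwards and the phenyl member's backwards.

The shifts from B3LYP-D3(BJ)/def2-SVP to B3LYP-D3(BJ)/def2-TZVP are -0.3 kcal/mol (the phenyl member) and -0.1 kcal/mol (the methyl member); with its sign, the difference is -1.7 kcal/mol before and -1.5 kcal/mol after the change, 0.2 kcal/mol apart.

Within the class (245 counted pairs from 186 reactions), 0.4 kcal/mol is the median size of a difference's change, 0.5 kcal/mol that of a reaction energy's shift; in eight pairs out of ten the change is 0.8 kcal/mol or less; 137 pairs can be ranked at B3LYP-D3(BJ)/def2-SVP, and at B3LYP-D3(BJ)/def2-TZVP the ranking is unchanged in 110, reversed in none and lost, as too close, in 27; this pair was itself counted.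

For one more pair from the class, no correction is applied: the difference at B3LYP-D3(BJ)/def2-SVP is taken over at B3LYP-D3(BJ)/def2-TZVP, and eight times out of ten that misses by 0.8 kcal/mol or less; the lower member stays the lower in 110 of 137 pairs that can be ranked; single reaction energies are shifted more, but less than twice as much: 0.5 kcal/mol against 0.4 kcal/mol in the median; what is measured is the change of level, not the error of either level.

This pair: a change of 0.2 kcal/mol in the difference, within the 0.8 kcal/mol that covers eight pairs in ten; the ranking is the same both times: the methyl member lies lower at B3LYP-D3(BJ)/def2-SVP and at B3LYP-D3(BJ)/def2-TZVP.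

How often such an estimate holds was counted on some computed cases of the class; for further cases it may hold less often.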